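What barrier does the step `[C:9]1(CCCC[C:8]=1n1c(ccc(n1)-c1c2n(nc1-c1ccccc1)cccc2)=O)[CH2:6].C(#N)[CH:2]=[CH2:1]>>n1(c(=O)ccc(n1)-c1c2ccccn2nc1-c1ccccc1)[C:8]1CCCC[C:9]=1[CH2:6][CH2:1][CH:2]C#N` have, and how long is C6-C1 at its transition state? The forecaster could see the structures, the bonds that change, the level, the medium and the question. It could see no number of the calculation.

As drawn, the step is an attack of a carbon radical on an alkene with an acceptor group.

In the drawing, the methylene carbon C6 hangs on C9, and C9 is double-bonded to C8 in a carbocyclic ring. C8 carries a ring nitrogen of the pyridazinone. The acrylonitrile bears its cyano group on C2, and C1 is its terminal carbon. The new bond C6-C1 forms, and C1-C2 becomes a single bond.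

The forecaster pictured an allylic radical spread over C6 and C8 through C9, attacking C1 through the methylene end. It reasoned that forming the new bond would sacrifice this delocalisation, which should make the barrier higher than for a simple alkyl radical. The forecaster thought the alkene electron-poor and the radical fairly nucleophilic, and it reasoned that polar charge transfer should help. It also expected the cyano group to stabilise the developing radical on C2. The forecaster judged the step clearly exothermic, with a carbon-carbon sigma bond replacing a pi bond. The forecaster expected a fairly early transition state, and it inferred the length of the forming bond C6-C1 from that. It thought the entropy cost of bringing the partners together largely paid beforehand. Lost dispersion contacts and tightening soft motions might add a little, it reasoned. The forecaster judged the height of the barrier from these points.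

The measure is gas-phase free energy (298 K and 1 atm, low modes after Grimme), from the partners' complex.

Both geometries and energies were produced by OrbMol v2, which is a neural network potential.

The computation finds a barrier of 13.6 kcal/mol; the blind forecast of 13.0 kcal/mol for the barrier proved 0.6 kcal/mol too low. The step comes out with a reaction energy of -10.8 kcal/mol, from start to end of the path. The barrier is counted from one arrangement and conformer of the partners, and a lower one may exist.

Turning to the geometry, among the bonds whose computed order changes the optimised structures have C1-C2 measuring 1.33 Å at the reactant end of the path, C9-C6 measuring 1.38 Å at the path's start and C8-C9 measuring 1.38 Å at the reactant end of the path. On the other side stand C1-C2 measuring 1.49 Å in the path's last minimum, C9-C6 measuring 1.51 Å at the path's end and C8-C9 measuring 1.33 Å at the product end. The new bond appears with a C6-C1 distance of 1.54 Å in the path's last minimum.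

The three bonds named above appear in the saddle-point structure as C1-C2 measuring 1.37 Å at the transition state, C9-C6 measuring 1.43 Å at the saddle and C8-C9 measuring 1.35 Å at the saddle point. The new bond there has C6-C1 at 2.17 Å at the saddle; the guess of 2.29 Å for C6-C1 came out 0.12 Å too long. The potential aims to copy ωB97M-V in def2-TZVPD.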